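Of the two new bonds that close the ring in this step, which has come further when the saddle point is reached? The reaction as drawn is `COC/[CH:8]=[N+:5]1\CCC(=O)[N-:3]1.[CH2:9]=[O:4]>>COC[C@H:8]1[N:5]2CCC(=O)[N:3]2[O:4][CH2:9]1`. The step drawn here, read from left to right, is a 1,3-dipolar cycloaddition of an azomethine imine to a carbonyl group. This way round is one of two ways in which these two partners could add; calculation alone does not settle which way such partners take in an experiment. In the labelled drawing, partner A is `COC/[CH:8]=[N+:5]1\CCC(=O)[N-:3]1`, which bears N3, N5 and C8, and partner B is `[CH2:9]=[O:4]`, which bears O4 and C9.

Partner A is built on a five-membered ring that holds two adjacent nitrogen atoms and a carbonyl group. N3 carries the formal negative charge and stands next to that carbonyl group. N5 carries the formal positive charge and is double-bonded to C8, which bears a methoxymethyl group and one hydrogen. In partner B, C9 carries two hydrogens and a double bond to O4. C8-C9 and N3-O4 must form, C8-N5 drops to a single bond, and C9-O4 drops to a single bond. Both formal charges are gone in the product, which holds two five-membered rings sharing a nitrogen-nitrogen bond.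

Several questions are open. Do the two new bonds form in one passage over a single saddle point? Where on the path does that saddle point lie? How far has each bond travelled there? In the calculation, the path runs in one stage and the saddle point is central. The optimised saddle point has C8-C9 at 1.77 Å and N3-O4 at 2.17 Å at the transition state. The new ring then closes with C8-C9 measuring 1.57 Å at the product end of the path and N3-O4 measuring 1.55 Å.

For the electronic description of this structure, charges are IAO charges and bond orders are Wiberg bond orders in the IAO basis, at B3LYP-D3(BJ)/def2-SVP. C8-C9 is further along than N3-O4 at the transition state, and along the path C8-C9 changes before N3-O4. In figures, C8-C9 has covered 70% of the way to its product bond order at the transition state, and N3-O4 has covered 34% of the way to its product bond order. The two forming bonds show a synchronicity of 0.65 at the transition state. The bonds drawn double in the partners have a bond order of 1.13 for C8-N5 at the transition state and a bond order of 1.37 for C9-O4.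

How does charge shift at the two atoms of the weaker contact? The calculation places a charge of -0.35 e on N3 at the reactant end of the path and a charge of -0.16 e on N3 at the transition state. On the oxygen of partner B there is a charge of -0.41 e on O4 at the reactant end of the path and a charge of -0.48 e on O4 at the transition state.

How high is the climb to this structure? In what follows, unless something else is named, an energy here is an enthalpy at ωB97M-V/def2-TZVP on geometries from B3LYP-D3(BJ)/def2-SVP in the gas phase and a barrier is counted from the separated molecules. The step requires a barrier of 16.8 kcal/mol at ωB97M-V/def2-TZVP//B3LYP-D3(BJ)/def2-SVP in the gas phase, in enthalpy, above the separated molecules. What does it cost to bend each partner into shape, and what does their contact return? The 24.5 kcal/mol of electronic energy to distort partner A, the 19.7 kcal/mol of electronic energy to distort partner B and the electronic interaction energy of -31.6 kcal/mol between them add up to the barrier of 12.6 kcal/mol in electronic energy above the separated molecules at B3LYP-D3(BJ)/def2-SVP in the gas phase. Where does the step end? The cycle closes with a 5.0 kcal/mol reaction energy at ωB97M-V/def2-TZVP//B3LYP-D3(BJ)/def2-SVP in the gas phase, in enthalpy, between the separate, relaxed molecules of the two sides.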